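In `[CH2:3]=[S+:4][O-:7].C[C:6](C)=[CH:2]c1ccncc1>>C[C:6]1(C)[O:7][S:4][CH2:3][C@@H:2]1c1ccncc1`, C3-C2 forms, O7-C6 forms, C3-S4 drops to a single bond and C2-C6 drops to a single bond. The step drawn here, read from left to right, is a 1,3-dipolar cycloaddition of a sulfine (a thiocarbonyl oxide) to an alkene. The left side holds two molecules. The sulfine is a chain of three heavy atoms: the methylene carbon C3 is double-bonded to S4, S4 carries a formal positive charge, and O7, singly bonded to S4, carries a formal negative charge. In the alkene, C6 carries two methyl groups, and C2 carries one hydrogen and a pyridine ring, attached through the ring carbon opposite the ring nitrogen. The right side holds one neutral molecule, a saturated ring of five atoms in the order C2, C3, S4, O7, C6, with sulfur and oxygen as neighbours. The oxygen end of the sulfine has become attached to the carbon with the two methyl groups, and the methylene end to the carbon with the pyridine ring. On the product side C2 is a stereocentre, drawn as one configuration. C6 has two identical methyl groups and is no stereocentre. In this class two molecules become one; energies, geometries and harmonic frequencies alike come from B3LYP-D3(BJ)/def2-SVP, gas phase; each reaction energy is the difference between the separate, relaxed molecules of the two sides: what the product side has, less what the reactant side has. This step's reaction energy: -45.9 kcal/mol in electronic energy, -41.2 kcal/mol with zero-point energy; the correction is +4.7 kcal/mol. Joining two molecules into one turns part of their free motion into vibrations; each vibration holds zero-point energy even at absolute zero, and the product side carries more of that energy. Whatever the class, over 22,029 computed steps in which two molecules become one, the largest with 28 non-hydrogen atoms, the corrections have their median at +4.5 kcal/mol; +3.4 kcal/mol to +5.6 kcal/mol holds four in five; for a similar step of a class not counted here: add 4.5 kcal/mol to its electronic reaction energy; margin 1.1 kcal/mol. That margin comes from the classes counted, most of them cycloadditions, and holds less often outside them. Within the class, over 512 counted steps, the correction has its median at +4.7 kcal/mol; +4.3 kcal/mol to +5.1 kcal/mol holds four of five; this step's own correction lies inside that range. On a further step of the class the estimate of the reaction energy with zero-point energy is its electronic reaction energy plus 4.7 kcal/mol, give or take 0.4 kcal/mol, as far as that range reaches from the median; both margins are on the correction between the two kinds of energy, neither on the level's own error. For this step the count of molecules alone leads to -41.4 kcal/mol, the calculation to -41.2 kcal/mol: a gap of 0.2 kcal/mol, inside the count's margin of 1.1 kcal/mol. The class's rule on this step: -45.9 kcal/mol plus 4.7 kcal/mol gives -41.2 kcal/mol, which is the computed value to the tenth; the nearer estimate is the class's. A basis as small as def2-SVP describes oxidised sulfur poorly. B3LYP-D3(BJ)/def2-SVP puts this step's electronic reaction energy too low: on the same geometries ωB97M-V/def2-TZVP gives -38.0 kcal/mol.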